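The forecaster had before it only the two drawn structures, the list of bonds that change, and the level and medium of the calculation; no energy, no length and no bond order was available to it. The reactant is `C[CH2:6][O:5][NH:9][C:2](N)=O` and the product is `C[CH2:6][N@@H+:9]([O-:5])[C:2](N)=O`. Read off these drawings, the ethyl group changes its point of attachment. Its methylene carbon C6 is bonded to O5 in the reactant and to N9 in the product, so C6-O5 breaks and C6-N9 forms. O5 and N9 are bonded to each other on both sides of the arrow, and N9 keeps its hydrogen and its bond to the carbonyl carbon C2. In the product as drawn, N9 bears a formal positive charge and O5 a formal negative one.

From this the forecaster reasoned that C6 would have to bridge O5 and N9 at the transition state while these two atoms stay bonded. It argued that such a triangular arrangement should offer the migrating carbon no good orbital pathway. The forecaster thought that the carbonyl group next to N9 would do nothing to support a positive charge growing there. It also expected the charge-separated product to lie well above the reactant in the gas phase. On both counts the barrier should be very high, and the transition state was expected to look like the product. For the geometry, the forecaster reasoned that the nitrogen-oxygen bond would keep the bridging carbon close to both heteroatoms. It expected the two partial bonds to be of like length, and it expected the one to N9 to be the shorter of the two.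

The geometry is the natural place to begin. For reference, the optimised end points have C6-O5 measuring 1.44 Å at the reactant end of the path and C6-N9 measuring 1.51 Å at the product end of the path. At the saddle point the new bond appears as C6-N9 measuring 1.86 Å at the transition state. The forecast of 1.95 Å for C6-N9 came out 0.09 Å too long, which counts as a hit. The bond to oxygen is found as C6-O5 measuring 1.95 Å. On this second distance, the forecast of 2.05 Å for C6-O5 came out 0.10 Å too long, which counts as a hit.

How the electrons are distributed over the triangle is a separate question from the distances, and it needs a convention: by bond order is meant the Wiberg bond order in the IAO basis, by charge the IAO charge, at B3LYP-D3(BJ)/def2-SVP. The saddle point has C6-N9 with a bond order of 0.44 at the transition state and C6-O5 with a bond order of 0.36. Set against the bond orders at the two ends of the path, C6-N9 has made 47% of its change in bond order, and C6-O5 has made 66% of its change in bond order. The neighbouring amide linkage is described by N9-C2 with a bond order of 0.99. For the pair of bonds at C6, the two forming and breaking bonds have made 57% of their change in bond order on average, and the analysis assigns a synchronicity of 0.84 at the transition state. As to the course of the path, along the path the bonds change in one stage. The charges can be followed atom by atom. Oxygen carries -0.30 e on O5 at the reactant end of the path and -0.58 e on O5 at the transition state. For nitrogen the values are -0.20 e on N9 at the reactant end of the path and -0.12 e on N9 at the transition state. The migrating carbon has -0.04 e on C6 at the reactant end of the path and 0.02 e on C6 at the transition state. Where the saddle point lies between the two minima is then stated directly: the blind forecast that the transition state would be late does not hold: the transition state is central.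

The energies remain, and they too need a convention: unless something else is named, an energy here is an electronic energy at ωB97M-V/def2-TZVP on geometries from B3LYP-D3(BJ)/def2-SVP in the gas phase, and a barrier is counted from the minimum at the reactant end of the path. Between reactant and product the calculation finds a 16.1 kcal/mol reaction energy in electronic energy between the minima at the two ends of the path at ωB97M-V/def2-TZVP//B3LYP-D3(BJ)/def2-SVP in the gas phase. The migration itself has to pass a 73.1 kcal/mol barrier in electronic energy above the minimum at the reactant end of the path at ωB97M-V/def2-TZVP//B3LYP-D3(BJ)/def2-SVP in the gas phase. The blind forecast of 58.0 kcal/mol for the barrier in electronic energy above the minimum at the reactant end of the path at ωB97M-V/def2-TZVP//B3LYP-D3(BJ)/def2-SVP in the gas phase came out 15.1 kcal/mol too low.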